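`C[N:1]1[CH:8]=[C:4](Cc2ccccc2)[C:2](=O)[C:6]1=[O:7]>>C/[N:1]=[CH:8]/[C:4](Cc1ccccc1)=[C:2]=O.[C-:6]#[O+:7]`

`C[Si](C)(C)C[C:4]1=[CH:8][N:1](C)[C:6](=[O:7])[C:2]1=O>>C[Si](C)(C)C[C:4](/[CH:8]=[N:1]/C)=[C:2]=O.[C-:6]#[O+:7]`

Read from left to right, both reactions drawn here are of one class: each is a loss of carbon monoxide from a pyrrole-2,3-dione to an imidoylketene.

Both reactants are built on the same five-membered ring, which holds one nitrogen atom and four carbon atoms. Going round the ring, the atoms are N1, C6, C2, C4 and C8. N1 carries a methyl group, C6 and C2 are adjacent carbonyl carbons, with O7 on C6, and C4 and C8 share the ring's double bond, with one hydrogen on C8. In both reactions two ring bonds break, N1-C6 and C6-C2, and no new bond between separate atoms forms. C6 departs with O7 as carbon monoxide, and the ring is thereby opened to a chain. In that chain, N1-C8 rises to a double bond, C4-C8 drops to a single bond and C2-C4 rises to a double bond, while C6-O7 becomes the triple bond of carbon monoxide. The one group changed is the substituent on C4: a methylene carbon bearing a phenyl ring in the benzyl member, and a methylene carbon bearing a trimethylsilyl group in the (trimethylsilyl)methyl member. C4 neither gains nor loses a bond partner, and it stands next to C2, which loses its bond to C6. Each member gives carbon monoxide and an imidoylketene, in which the group remains on C4, between the imine carbon C8 and the ketene carbon C2.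

Every barrier below is computed at B3LYP-D3(BJ)/def2-SVP in the gas phase; both kinds of energy are computed on one set of geometries, optimised at B3LYP-D3(BJ)/def2-SVP, with the harmonic frequencies from there; both members' barriers are counted from the reactant at its lowest located minimum; a gap is called only where it is larger than 1.0 kcal/mol; for the free energies every molecule counts as an ideal gas at 1 atm and 298.15 K.

In electronic energy one finds a barrier of 46.1 kcal/mol for the benzyl member and of 47.4 kcal/mol for the (trimethylsilyl)methyl member: the two lie 1.3 kcal/mol apart, and the benzyl member has the lower barrier.

In free energy the calculation gives 41.5 kcal/mol for the benzyl member and 42.2 kcal/mol for the (trimethylsilyl)methyl member: 0.7 kcal/mol apart, and so too close to call.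

The change from electronic energy to free energy moves the benzyl member's barrier by -4.6 kcal/mol and the (trimethylsilyl)methyl member's by -5.2 kcal/mol; with its sign, as the (trimethylsilyl)methyl member's barrier less the benzyl member's, the gap reads +1.3 kcal/mol and then +0.7 kcal/mol: a move of 0.6 kcal/mol.

For the 202 pairs counted in this class, which 139 reactions make up, barriers move by 4.6 kcal/mol in the median, gaps by 0.3 kcal/mol, each taken without its sign; in eight of ten pairs the gap moves by 0.8 kcal/mol at most; counted over the 139 pairs whose gap is called in electronic energy: the same order in free energy in 133, the other order in none, too close to call in 6; this pair is one of those counted.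

With a further pair of the class in view, carry the gap over from electronic energy to free energy unchanged and allow 0.8 kcal/mol, which covers eight cases of ten; the barriers themselves move at least twice as far: 4.6 kcal/mol in the median against 0.3 kcal/mol; what is counted is what the change of the kind of energy does to a pair's gap, not the error of the harmonic treatment.

For this pair the gap's move is 0.6 kcal/mol: within the 0.8 kcal/mol that covers eight cases of ten; and the order that is called in electronic energy cannot be called in free energy.

How often such an estimate holds was counted on some computed cases of the class; for further cases it may hold less often.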